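`CC[CH2:7]/[C:3](C)=[CH:8]\[CH:4]=[CH:9]/[CH:1]=[CH2:10]`

H7-C10 has to form and H7-C7 has to break, and the step in question is `CC[CH2:7]/[C:3](C)=[CH:8]\[CH:4]=[CH:9]/[CH:1]=[CH2:10]>>CC/[CH:7]=[C:3](C)/[CH:8]=[CH:4]\[CH:9]=[CH:1]/[CH3:10]`. H7 starts on C7, the carbon that carries the ethyl group, and ends on C10, the methylene end of the chain, which becomes a methyl group. The drawing asks for more than the move of that one atom. C7-C3, C8-C4 and C9-C1 each rise to a double bond. C3-C8, C4-C9 and C1-C10 each drop to a single bond. The methyl group on C3 stays where it is.

The step drawn here, read from left to right, is a [1,7]-sigmatropic hydrogen shift.

Before accepting any height for this step, a sceptic wants to know what the word barrier refers to. Which energy is meant? Counted from which structure? At which level, and in which medium? The terms come ahead of any figure: unless something else is named, an energy here is an electronic energy at ωB97M-V/def2-TZVP on geometries from B3LYP-D3(BJ)/def2-SVP in the gas phase, and a barrier is counted from the reactant at its lowest located minimum.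

On those terms, how high is the saddle point? The step faces a barrier in electronic energy above the reactant at its lowest located minimum at ωB97M-V/def2-TZVP//B3LYP-D3(BJ)/def2-SVP in the gas phase that comes to 28.5 kcal/mol.

Is that figure tied to the method of the energy? To test it, hold the saddle point and the minima as they are and change only the level at which their energies are evaluated. The barrier in electronic energy above the reactant at its lowest located minimum in the gas phase, always with the saddle point and the minima on both sides as optimised at B3LYP-D3(BJ)/def2-SVP, comes to 22.3 kcal/mol at B3LYP-D3(BJ)/def2-SVP, 23.5 kcal/mol at B3LYP-D3(BJ)/6-31G(d), 26.0 kcal/mol at M06-2X/6-31G(d) and 28.5 kcal/mol at ωB97M-V/def2-TZVP.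

How large is each move away from the level that made the geometries? Two of the levels can be set against it directly. Going from B3LYP-D3(BJ)/def2-SVP to B3LYP-D3(BJ)/6-31G(d)//B3LYP-D3(BJ)/def2-SVP, in electronic energy in the gas phase, raises the barrier, counted from the reactant at its lowest located minimum, by 1.2 kcal/mol. The second comparison has the same starting level: going from B3LYP-D3(BJ)/def2-SVP to M06-2X/6-31G(d)//B3LYP-D3(BJ)/def2-SVP, in electronic energy in the gas phase, raises the barrier, counted from the reactant at its lowest located minimum, by 3.7 kcal/mol.

One variable remains, the medium. Does a continuum around the molecule move the barrier? Take one solvent under both continuum models: going from the gas phase to a conductor-like polarizable continuum model of acetonitrile at B3LYP-D3(BJ)/def2-SVP, in electronic energy, moves the barrier, counted from the reactant at its lowest located minimum, by 0.7 kcal/mol, which counts as about the same, and going from the gas phase to the SMD (solvation model based on density) continuum model of acetonitrile at B3LYP-D3(BJ)/def2-SVP, in electronic energy, moves the barrier, counted from the reactant at its lowest located minimum, by 0.5 kcal/mol, which counts as about the same. The second solvent comes under the same two models: going from the gas phase to a conductor-like polarizable continuum model of toluene at B3LYP-D3(BJ)/def2-SVP, in electronic energy, moves the barrier, counted from the reactant at its lowest located minimum, by 0.4 kcal/mol, which counts as about the same, and going from the gas phase to the SMD (solvation model based on density) continuum model of toluene at B3LYP-D3(BJ)/def2-SVP, in electronic energy, moves the barrier, counted from the reactant at its lowest located minimum, by 0.2 kcal/mol, which counts as about the same.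

Where, finally, does the step lead? The step has a reaction energy in electronic energy between the minima at the two ends of the path at B3LYP-D3(BJ)/def2-SVP in the gas phase that comes to -2.3 kcal/mol. It also has a reaction energy in electronic energy between the minima at the two ends of the path at ωB97M-V/def2-TZVP//B3LYP-D3(BJ)/def2-SVP in the gas phase that comes to -2.4 kcal/mol.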